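The trifluoromethoxy member is drawn as `O=[C:4]1[CH2:6]/[C:1](=C/OC(F)(F)F)[O:2]1>>O=[C:4]=[O:2].FC(F)(F)OC=[C:1]=[CH2:6]`, and the 3-furyl member as `O=[C:4]1[CH2:6]/[C:1](=C/c2ccoc2)[O:2]1>>O=[C:4]=[O:2].C(c1ccoc1)=[C:1]=[CH2:6]`. The pair shown is made of two reactions of a single class: from left to right as drawn, a loss of carbon dioxide from a 4-alkylidene beta-lactone to an allene each time. The trifluoromethoxy member and the 3-furyl member share one four-membered ring on the left-hand side, closed in the sequence C1, O2, C4, C6. In this ring, C4 bears a carbonyl oxygen, C6 is a methylene carbon, and C1 carries an exocyclic double bond to a methine carbon. Each left-hand side is one molecule; each right-hand side is two: carbon dioxide, identical for both members, and an allene. C6-C4 and O2-C1 break, so the ring is gone on the right-hand side. C4-O2 rises to a double bond, and C4 with its carbonyl oxygen and O2 makes up the carbon dioxide. C6-C1 rises to a double bond, which makes C1 the central carbon of the allene, C6 its methylene end and the methine carbon its substituted end. The one group changed stands on that methine carbon: a trifluoromethoxy group, bound through its oxygen, in the trifluoromethoxy member, and a 3-furyl ring, bound through a ring carbon, in the 3-furyl member. On both sides of each reaction, the group is one atom away from C1 and stands on no labelled atom. Reactants and products keep the structures optimised at B3LYP-D3(BJ)/def2-SVP, at whichever level their energy is computed; only the level changes; the reaction energies stay electronic and in the gas phase; right-hand side less left-hand side, taken between the separate, relaxed molecules of the two sides: that is either member's reaction energy; lower means further towards the negative; at 1.0 kcal/mol or less apart, two reaction energies are too close to call. At B3LYP/def2-SVP the reaction energy of the trifluoromethoxy member is -3.1 kcal/mol and that of the 3-furyl member -0.9 kcal/mol; the difference comes to 2.2 kcal/mol, and the lower value belongs to the trifluoromethoxy member. The trifluoromethoxy member's reaction energy at B3LYP-D3(BJ)/def2-SVP amounts to -0.3 kcal/mol, the 3-furyl member's to 2.1 kcal/mol, so that the trifluoromethoxy member lies 2.4 kcal/mol lower. The 3-furyl member's reaction energy less the trifluoromethoxy member's equals the energy of an exchange on paper, in which the 3-furyl member's reaction runs forwards and the trifluoromethoxy member's backwards. On going from B3LYP/def2-SVP to B3LYP-D3(BJ)/def2-SVP the reaction energy of the trifluoromethoxy member shifts by +2.8 kcal/mol, the one of the 3-furyl member by +3.0 kcal/mol; with its sign, the difference is +2.2 kcal/mol before and +2.4 kcal/mol after the change, 0.2 kcal/mol apart. In this class, where 48 pairs of 48 reactions are counted, 0.2 kcal/mol is the median size of a difference's change, 3.3 kcal/mol that of a reaction energy's shift; in eight pairs out of ten the change is 0.4 kcal/mol or less; ranking is possible at B3LYP/def2-SVP for 25 pairs: at B3LYP-D3(BJ)/def2-SVP the ranking comes out the same in 23, opposite in none, too close to call in 2; this pair is part of that count. For one more pair from the class, the difference at B3LYP/def2-SVP is kept as the estimate at B3LYP-D3(BJ)/def2-SVP, with 0.4 kcal/mol either way covering eight cases out of ten; of the 25 ranked pairs the ranking survives in 23; for a single reaction energy the median shift is 3.3 kcal/mol, two times the difference's 0.2 kcal/mol or more; the counts compare one setting with the other and give no verdict on either level. In this pair the difference changes by 0.2 kcal/mol, within the rule's 0.4 kcal/mol; and the trifluoromethoxy member keeps the lower reaction energy from B3LYP/def2-SVP to B3LYP-D3(BJ)/def2-SVP.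

How often such an estimate holds was counted on some computed cases of the class; for further cases it may hold less often.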